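Which bonds change between the labelled atoms in the step `N#C[C:11]1=[C:3](C#N)[C@H:6]2[CH2:10][CH2:4][C@@H:7]1[CH:9]=[C:2]2c1ccco1>>N#C[c:11]1[c:3](C#N)[cH:6][c:2](-c2ccco2)[cH:9][cH:7]1.[CH2:10]=[CH2:4]`, and where does its barrier stand within its class? As drawn, from left to right, this step is a retro-Diels-Alder loss of an alkene from a bicyclooctadiene to an arene. C6-C10 and C7-C4 are the two bonds that have to break, and no bond has to be made between atoms that are unbonded in the reactant. The reactant is bicyclic: its two bridgehead carbons, C6 and C7, each bear one hydrogen and are linked by three bridges. One bridge is the pair of methylene carbons C10 and C4, joined by a single bond; the second is C3 and C11, joined by a double bond; the third is C2 and C9, also joined by a double bond. Any two of the three bridges close a six-membered ring with C6 and C7. C3 and C11 each carry a cyano group. C2 carries a furan ring, attached through the ring carbon next to the oxygen, and C9 carries one hydrogen. The ring closed by the two unsaturated bridges, C6, C3, C11, C7, C9 and C2, becomes the benzene ring of the arene, where C2 stands para to C11 and meta to C3. C6-C3, C6-C2, C11-C7 and C7-C9 gain double-bond character, while C3-C11 and C9-C2, drawn double in the reactant, become ring bonds of the arene. The other product is ethene, made of C10 and C4, and C4-C10 rises to a double bond. No structure was relaxed in a solvent model: each such model acts on the gas-phase geometries as they are; barriers are told in electronic energy, at B3LYP-D3(BJ)/def2-SVP; each barrier stands above the reactant at its lowest located minimum. This step has a barrier of 31.0 kcal/mol in the gas phase and one of 30.6 kcal/mol in a conductor-like polarizable continuum model of toluene: the change of medium shifts the barrier by -0.4 kcal/mol. Across the 158 steps counted in this class, this change of medium moves the barrier by -0.4 kcal/mol in the median; -0.6 kcal/mol to -0.1 kcal/mol covers eight of ten steps; this step, itself counted, lies within that span. With a further step of the class in view, the estimate of the barrier in the conductor-like model of toluene is the value in the gas phase less 0.4 kcal/mol; that estimate has a margin of 0.3 kcal/mol, the farthest that the span runs from its median; the margin is as wide as the shift scatters in the class and says nothing of a model's accuracy; the margin of this class is larger than half of its median shift (0.3 kcal/mol against 0.4 kcal/mol): in eight of ten counted steps the barrier shifts the same way, by -0.6 kcal/mol at one end and -0.1 kcal/mol at the other. For the step at hand, 31.0 kcal/mol less 0.4 kcal/mol gives 30.6 kcal/mol, the very value computed in the conductor-like model of toluene, to the tenth; the barrier in the gas phase, left as it is, lies 0.4 kcal/mol from the value computed in the conductor-like model of toluene.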